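In `F[C:6](=[CH2:2])[CH:7]=[O:3].C[C:5]1=[CH:8]C1>>C[C@:5]12C[C@H:8]1[O:3][CH:7]=[C:6](F)[CH2:2]2`, a fluorine sits on C6, flanked by the methylene end C2 and the aldehyde carbon C7, while a methyl group sits on C5 and one hydrogen on C8. The step drawn here, read from left to right, is a hetero-Diels-Alder reaction of a heterodiene with an alkene. The heterodiene is `[CH2:2]=[C:6](F)[CH:7]=[O:3]`, an unsaturated aldehyde whose chain runs C2, C6, C7, O3. The alkene is `C[C:5]1=[CH:8]C1`, a cyclopropene with its double bond between C5 and C8 and an unlabelled methylene carbon as its third ring atom. The product is `C[C@@:5]12[CH2:2][C:6](F)=[CH:7][O:3][C@@H:8]1C2`, a bicycle in which a six-membered ring of C2, C5, C8, O3, C7 and C6 shares C5-C8 with a three-membered ring. C2-C5 and O3-C8 are the new bonds. C2-C6 drops to a single bond, C7-O3 drops to a single bond, and C5-C8 drops to a single bond. C6-C7 rises to a double bond. O3 is an ether oxygen in the product, and the fluorine stands on an alkene carbon. One set of geometries, optimised at B3LYP-D3(BJ)/def2-SVP, serves both levels; a reaction energy is the difference between the separate, relaxed molecules of the two sides; all energies are electronic energies in the gas phase. From B3LYP-D3(BJ)/def2-SVP to B3LYP-D3(BJ)/def2-TZVP this step's reaction energy goes from -52.2 kcal/mol to -45.6 kcal/mol; that is a shift of +6.6 kcal/mol. Among the 174 steps counted for this class, the shift has a median of +7.1 kcal/mol, eight of ten from +6.6 kcal/mol to +7.9 kcal/mol; this step is not among those counted; it lies at the lower end of that span. As to a further step of the class, add 7.1 kcal/mol to its reaction energy at B3LYP-D3(BJ)/def2-SVP to estimate the one at B3LYP-D3(BJ)/def2-TZVP, with a margin of 0.8 kcal/mol, as far as that span reaches from the median; such a margin covers the move from one level to the other and says nothing of the error left at the second. Applied to this step, the rule turns -52.2 kcal/mol into -45.1 kcal/mol (plus 7.1 kcal/mol), where B3LYP-D3(BJ)/def2-TZVP gives -45.6 kcal/mol, a gap of 0.5 kcal/mol, inside the margin.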